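How high is the barrier of this step, `C[Si](C)(C)[C:2]1=[CH:3][C:1](=O)[C@H:4]1C#N>>C[Si](C)(C)/[C:2]([CH:3]=[C:1]=O)=[CH:4]\C#N`, and what should I allow for on a next step of its kind?

Take the bonds in turn. C1-C4 breaks, and it is the one bond of the step that is lost; no bond forms between atoms that were apart. The other three bonds stay in place and change their order: C1-C3 rises to a double bond, C2-C4 rises to a double bond, and C3-C2 drops to a single bond.

The step drawn here, read from left to right, is an electrocyclic ring opening of a cyclobutenone to a vinylketene.

Now look at what carries those bonds. The reactant is a four-membered ring of carbon atoms; going round it, you meet C1, C3, C2 and C4. C1 is the carbonyl carbon, with its oxygen doubly bonded. C3 bears one hydrogen and is joined by the ring double bond to C2. C2 bears the trimethylsilyl group, attached through silicon. C4 is the saturated ring carbon, linked to both C1 and C2; it bears one hydrogen and the cyano group, and it is drawn as a stereocentre. All four reacting atoms are ring carbons. The bonds that change lie outside the trimethylsilyl group and the cyano group, and the carbon-oxygen bond is absent from the list.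

The product is an open chain. C1 now bears double bonds to its oxygen and to C3, which forms the ketene end, and C2 bears a new double bond to C4. C4 has stopped being a stereocentre, and as drawn the trimethylsilyl and cyano groups stand cis on C2-C4.

Counted from the minimum at the reactant end of the path: electronic energies, gas phase, geometries from B3LYP-D3(BJ)/def2-SVP throughout. The barrier of this step: 17.9 kcal/mol at B3LYP-D3(BJ)/def2-SVP; 22.1 kcal/mol at ωB97M-V/def2-TZVP; the move, +4.2 kcal/mol. For that change the class's median is +4.1 kcal/mol over 91 steps computed alike; eight of ten lie between +2.9 kcal/mol and +5.2 kcal/mol; this step lies inside that span. Add the class's median to a barrier at B3LYP-D3(BJ)/def2-SVP: in eight of ten or more of these steps the sum lay within 1.2 kcal/mol of the barrier at ωB97M-V/def2-TZVP; on a next step of the class allow for as much. This step's own sum, 22.0 kcal/mol, misses its barrier at ωB97M-V/def2-TZVP by 0.1 kcal/mol: within the allowance.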